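Let us put the step on the board: `C[N+:2](=[CH2:8])[N-:6]C(=O)c1ccccc1.FC[C:7]#[CH:1]>>C[N:2]1[CH2:8][CH:1]=[C:7](CF)[N:6]1C(=O)c1ccccc1`. Two bonds have to be made, C8-C1 and N6-C7. C8-N2 drops to a single bond, and C1-C7 goes from the triple bond of `[CH:1]#[C:7]CF` to the double bond of the ring. We also note what the atoms carry: N2 keeps its methyl group, N6 keeps its benzoyl group, and C7 keeps the fluoromethyl group. The product `CN1CC=C(CF)N1C(=O)c1ccccc1` holds a five-membered ring.

The step drawn here, read from left to right, is a 1,3-dipolar cycloaddition of an azomethine imine to an alkyne.

Now our question: how high is the barrier of this step? And what do we mean by that, when one saddle point can carry several numbers? Which kind of energy do we quote, and from which starting point do we count?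

We need a convention before we write anything down: what follows is electronic energy at ωB97M-V/def2-TZVP on geometries from B3LYP-D3(BJ)/def2-SVP in the gas phase, with each barrier counted from the separated molecules, wherever nothing else is named. On that footing the step has a barrier that comes to 11.0 kcal/mol in electronic energy above the separated molecules at ωB97M-V/def2-TZVP//B3LYP-D3(BJ)/def2-SVP in the gas phase.

Now we walk through the kinds of energy, starting from that bare electronic value. With the zero-point correction in place, the step shows a barrier that comes to 11.8 kcal/mol in electronic energy with zero-point energy above the separated molecules at ωB97M-V/def2-TZVP//B3LYP-D3(BJ)/def2-SVP in the gas phase. Next in line stands a barrier that comes to 11.5 kcal/mol in enthalpy above the separated molecules at ωB97M-V/def2-TZVP//B3LYP-D3(BJ)/def2-SVP in the gas phase.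

The free energy of activation is the free-energy difference between the saddle point and the starting state, and it is the quantity that enters a rate constant. Here the calculation finds a barrier that comes to 24.3 kcal/mol in free energy (harmonic, 1 atm) above the separated molecules at ωB97M-V/def2-TZVP//B3LYP-D3(BJ)/def2-SVP in the gas phase. The treatment of the low modes comes next, and with it the step has a barrier that comes to 25.0 kcal/mol in free energy (low modes after Grimme, 1 atm) above the separated molecules at ωB97M-V/def2-TZVP//B3LYP-D3(BJ)/def2-SVP in the gas phase. Changing the standard state brings us to a barrier that comes to 22.4 kcal/mol in free energy (harmonic, 1 M) above the separated molecules at ωB97M-V/def2-TZVP//B3LYP-D3(BJ)/def2-SVP in the gas phase. The same change with the other treatment of the low modes brings us to a barrier that comes to 23.1 kcal/mol in free energy (low modes after Grimme, 1 M) above the separated molecules at ωB97M-V/def2-TZVP//B3LYP-D3(BJ)/def2-SVP in the gas phase.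

So far every count starts from the separated molecules. Where else can the count start?

From the complex we read a barrier that comes to 12.6 kcal/mol in electronic energy above the complex of the two partners at ωB97M-V/def2-TZVP//B3LYP-D3(BJ)/def2-SVP in the gas phase. In free energy the same zero gives a barrier that comes to 14.5 kcal/mol in free energy (low modes after Grimme, 1 M) above the complex of the two partners at ωB97M-V/def2-TZVP//B3LYP-D3(BJ)/def2-SVP in the gas phase.

How far apart do the two zeros lie? Counted from the complex of the two partners the barrier in electronic energy at B3LYP-D3(BJ)/def2-SVP in the gas phase is 3.7 kcal/mol higher than counted from the separated molecules. One caution: in a basis of this size each partner borrows the other's basis functions once the two are close, which lowers the complex and the transition state by a few kcal/mol against the separated molecules (basis-set superposition).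

Where does the step lead? The path has a -55.2 kcal/mol reaction energy in electronic energy between the minima at the two ends of the path at B3LYP-D3(BJ)/def2-SVP in the gas phase. The step shows a -56.5 kcal/mol reaction energy in electronic energy between the minima at the two ends of the path at ωB97M-V/def2-TZVP//B3LYP-D3(BJ)/def2-SVP in the gas phase.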